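What the forecaster could see was the pair of drawn structures, the list of bonds that change, and the method; what it could not see was any energy, length or bond order. The reaction is `C/C=C(/N)O[C-:5]=[NH2+:3].[CH4:9]>>C/C=C(/N)O[CH:5]([NH2:3])[CH3:9]`, and partner A is `C/C=C(/N)O[C-:5]=[NH2+:3]`, which bears N3 and C5, and partner B is `[CH4:9]`, which bears H9 and C9. As drawn, C5 carries a formal negative charge and N3 a formal positive one, and C5 is bonded to an oxygen atom as well. In the step C5-H9 forms, C5-C9 forms and C9-H9 breaks, and the three atoms C5, H9 and C9 make up a three-membered ring at the transition state, with the C5-N3 bond lying outside it.

The forecaster reasoned that partner A is a singlet carbene centred on C5, written in its charge-separated form. It reasoned that the lone pairs of nitrogen and oxygen both feed the empty orbital on C5, so that the carbene should be stabilised and reluctant toward an unpolarised bond. The forecaster judged that partner B offers no means of carrying partial charge on C9. Much of the stabilisation of the carbene would have to be surrendered before the new bonding pays back, and the barrier was therefore expected to exceed that of a simple carbene. For the geometry, the forecaster pictured a hydrogen passing between two carbon atoms over a considerable barrier in a reaction that releases energy, and it reasoned that such a transfer should sit near the middle. The stretched C9-H9 bond was expected to remain the longer of the two contacts to hydrogen, and C5-H9 was expected to be somewhat shorter than it. The forecaster concluded that hydrogen transfer would be about midway while carbon-carbon bonding trailed, and that the transition state should count as central.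

The geometry comes before the energy. At the optimised saddle point the new bond to hydrogen appears as C5-H9 measuring 1.16 Å at the transition state, against C5-H9 measuring 1.10 Å at the product end of the path. The blind forecast of 1.32 Å for C5-H9 at the transition state was 0.16 Å too long. The bond of partner B that has to open starts as C9-H9 measuring 1.10 Å at the reactant end of the path, and the calculation finds C9-H9 measuring 1.61 Å at the transition state. On this second distance, the forecast of 1.42 Å for C9-H9 was 0.19 Å too short. The remaining edge of the ring shows C5-C9 measuring 2.32 Å.

For the height of the saddle point a convention is needed: energies are given in electronic energy at ωB97M-V/def2-TZVP//B3LYP-D3(BJ)/def2-SVP in the gas phase, unless something else is named, and a barrier is counted from the complex of the two partners. The climb comes out as a 48.2 kcal/mol barrier in electronic energy above the complex of the two partners at ωB97M-V/def2-TZVP//B3LYP-D3(BJ)/def2-SVP in the gas phase. As to that figure, the blind forecast of 36.0 kcal/mol for the barrier in electronic energy above the complex of the two partners at ωB97M-V/def2-TZVP//B3LYP-D3(BJ)/def2-SVP in the gas phase was 12.2 kcal/mol too low. Beyond the saddle point the path ends with a -37.0 kcal/mol reaction energy in electronic energy between the minima at the two ends of the path at ωB97M-V/def2-TZVP//B3LYP-D3(BJ)/def2-SVP in the gas phase.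

The position of the saddle point on the path is the remaining question. Here bond orders are Wiberg bond orders in the IAO basis and charges are IAO charges, at B3LYP-D3(BJ)/def2-SVP. By that count C5-H9 has made 77% of its change in bond order at the transition state, and C9-H9 has made 78% of its change in bond order. For the carbon-carbon contact, C5-C9 has made 53% of its change in bond order. The three forming and breaking bonds have made 70% of their change in bond order on average. The blind forecast that the transition state would be central does not hold: the transition state is late.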